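Let us put the two structures on the board, `Oc1cc[nH]c1` on the left and `[O-]C1=CN[CH+]C1` on the right, and begin where the forecaster begins. The forecaster reasoned that the hydroxyl hydrogen would have to swing to the neighbouring ring carbon through a tight ring of four atoms. It reasoned that such a shift should be intrinsically difficult, with a poor angle at the migrating hydrogen, and that the barrier would be very high on that ground alone.

We can read the bookkeeping off the drawing ourselves. With labels the step is `c1[nH][cH:4][cH:9][c:8]1[OH:6]>>C1=[C:8]([O-:6])[CH2:9][CH+:4]N1`. O6-H6 breaks and C9-H6 forms. The four reacting atoms are O6, C8, C9 and H6. In the product as drawn, O6 bears a negative formal charge, C4 bears a positive one, and C9 carries two hydrogens.

The forecaster thought that the product would give up the delocalised five-membered ring of the reactant. It reasoned that separated charges should be costly without a surrounding medium, so the product was expected to lie well above the reactant. The forecaster argued that the ring nitrogen would soften the cationic carbon and that the enolate-like oxygen would spread its charge, but it judged that neither should make up for the cost. The forecaster inferred that the transition state would look like the product, that is, late. It pictured the bond from oxygen to hydrogen as substantially stretched, and it expected the bond from carbon to hydrogen to be somewhat longer than its final value.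

Now we turn to the calculation.

The energies at ωB97X-D3/def2-TZVP are electronic energies in the gas phase, each side as the set optimised it: the energies and the saddle point come from the data set of Grambow, Pattanaik and Green, which checked that the motion of the imaginary mode fits the bonds that change and reports no path followed down from the saddle point. Ours, at B3LYP-D3(BJ)/def2-SVP on the set's geometries, are the bond orders (Wiberg, IAO basis), the IAO charges and any energy named at that level.

How do the two bonds to H6 look? In the calculation the reference values are O6-H6 at 0.96 Å in the reactant and C9-H6 at 1.09 Å in the product. Between these two pictures, the saddle point shows C9-H6 at 1.35 Å and O6-H6 at 1.44 Å at the transition state. The bond orders there give C9-H6 with a bond order of 0.40 and O6-H6 with a bond order of 0.27. On how far each has come: C9-H6 has made 44% of its change in bond order, and O6-H6 has made 70% of its change in bond order. On the pair as a whole: the two forming and breaking bonds have made 57% of their change in bond order on average. The calculation also gives a synchronicity of 0.77 at the transition state.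

The skeleton around the four-membered ring is worth a glance. At the saddle point the calculation gives O6-C8 with a bond order of 1.27 at the transition state, C4-C9 with a bond order of 1.27 and C8-C9 with a bond order of 1.03.

What do the charges say about the hydrogen and its two partners? For the reactant the calculation gives O6 with a charge of -0.48 e in the reactant, H6 with a charge of 0.35 e and C9 with a charge of -0.27 e. At the saddle point we find O6 with a charge of -0.58 e at the transition state, H6 with a charge of 0.35 e and C9 with a charge of -0.40 e.

Then the energies. The calculation gives a 78.2 kcal/mol barrier above the reactant. For the two sides it gives a reaction energy that comes to 24.8 kcal/mol. For the way back we have a reverse barrier above the product that comes to 53.4 kcal/mol.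

Now we go through the items one by one. On the forming bond: the blind forecast of 1.38 Å for C9-H6 at the transition state is 0.03 Å longer than the calculated value and counts as a hit. On the breaking bond: the forecast of 1.28 Å for O6-H6 is 0.16 Å shorter than the calculated value. On the look of the saddle point: the blind forecast that the transition state would be late does not hold: the transition state is central. On the height of the climb: the blind forecast of 68.0 kcal/mol for the barrier lies 10.2 kcal/mol under the calculated value.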